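On seeing the structures, the forecaster thought of a fragmentation in which a hydrogen is handed over inside a small cyclic array. The reactant `C[C:7]1=[CH:1][C:5]1(C)[C:6](C)(N)[NH2:3]` carries a three-membered carbon ring made of C1, C5 and C7, with the double bond drawn between C7 and C1. The ring carbon C5 is bonded to C6, and C6 bears a methyl group and two amino groups, one of them N3 with the hydrogen H3. The products are `[H]/[N:3]=[C:6](/C)N` and `C[C:7]1=[C:5](C)[CH2:1]1`. Between the two drawings C1-H3 forms, H3-N3 breaks and C5-C6 breaks. C6-N3 rises to a double bond, C7-C5 rises to a double bond, and C1-C7 drops to a single bond.

The forecaster reasoned that the amino group remaining on C6 would donate and support the cleavage of C5-C6. It thought that the double bond of the small ring would be reactive, and it expected both features to ease the step. The forecaster argued that the rigid ring would make the hydrogen transfer to C1 awkward. It thought that anionic character on the ring would be unfavourable. Weighing these points, the forecaster concluded that the barrier would lie at an intermediate height. The forecaster assumed that the donor would help C5-C6 to come apart, so it expected this bond to be strongly stretched at the transition state. The bond H3-N3 should, in the forecaster's view, be only moderately lengthened. With one bond pictured as well broken and the hydrogen as roughly in the middle, the forecaster judged that the transition state would be central.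

The RGD1 data set reports no path followed from this saddle point at a DFT level; it assigned the saddle point to this reaction with a trained classifier. The saddle point and the energies are the set's: electronic energies at B3LYP-D3/TZVP in the gas phase, each side as the set optimised it, each molecule on its own. Ours, at B3LYP-D3(BJ)/def2-SVP on the set's geometries, are the bond orders (Wiberg, IAO basis) and the IAO charges.

At the saddle point the reacting atoms form a ring of five atoms. The geometry comes next, beginning with the hydrogen. The optimised structure has C1-H3 at 1.25 Å at the transition state and H3-N3 at 1.44 Å. For the nitrogen side of the transfer, the forecast of 1.25 Å for H3-N3 came out 0.19 Å too short. The bond between the ring and the carbon that bears the amino groups appears with C5-C6 at 1.94 Å. The forecast of 2.20 Å for C5-C6 came out 0.26 Å too long.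

The bond orders describe the same picture in another measure. The hydrogen shows a C1-H3 bond order of 0.57 and an H3-N3 bond order of 0.35, and the carbon-carbon bond shows a C5-C6 bond order of 0.52. Set side by side, the bond order of H3-N3 at the transition state, 0.35, is smaller than that of C5-C6, 0.52. The three bonds that only change their order stand at intermediate values: the analysis yields a C6-N3 bond order of 1.35 at the transition state, a C7-C5 bond order of 1.33 and a C1-C7 bond order of 1.27.

Expressed as shares of the whole change, C1-H3 has made 60% of its change in bond order, and H3-N3 has made 62% of its change in bond order. For the bond to C6, C5-C6 has made 44% of its change in bond order. At the transition state, H3-N3 is further along than C5-C6, and H3-N3 and C1-H3 are about equally far along at the transition state. Over all three, the three forming and breaking bonds have made 55% of their change in bond order on average at the transition state, and the calculation assigns a synchronicity of 0.89 at the transition state. As to where the saddle point lies between the two sides, the blind forecast that the transition state would be central holds: the saddle point is central.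

The energies remain. The two sides differ by a reaction energy of 0.8 kcal/mol. The back reaction has a reverse barrier above the separate products that comes to 46.6 kcal/mol. In the forward direction the calculation finds a barrier above the reactant that comes to 47.4 kcal/mol. On this height, the blind forecast of 36.0 kcal/mol for the barrier came out 11.4 kcal/mol too low.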